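Take nothing on trust and begin with the drawing alone: `C=C[N:6]=[N+:3]=[N-:2].CC(=O)OC[C:7]1=[CH:9]CCC1>>C=C[N:6]1[N:3]=[N:2][C@@H:9]2CCC[C@:7]12COC(C)=O`. On the left, N6 carries a vinyl group and stands at one end of a chain of three nitrogens, with N3 in the middle, bearing the formal positive charge, and N2 at the other end, bearing the formal negative charge. The second partner is a five-membered carbon ring with one double bond in it. C7 is one carbon of that double bond and carries the side chain, a methylene group that links it to the oxygen of the ester group. C9, the other carbon of the double bond, carries one hydrogen, and C7 holds none on either side of the arrow.

The step drawn here, read from left to right, is a 1,3-dipolar cycloaddition of an azide to an alkene.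

What does the arrow demand? Two bonds form, N6-C7 and N2-C9. C7-C9 drops to a single bond, and N6-N3 likewise. N3 and N2 are drawn with a double bond between them on both sides. The new ring holds N6, N3, N2, C9 and C7, and it shares C7-C9 with the carbon ring. The vinyl group stays on N6, the side chain stays on C7, and the hydrogen stays on C9.

A drawing holds no energies, so a sceptic needs the calculation from here on. For all that comes, the setting, unless another is named: electronic energy, B3LYP-D3(BJ)/def2-SVP, the gas phase, with a barrier measured from the complex of the two partners. Further, by bond order is meant the Wiberg bond order in the IAO basis.

What do N6-C7 and N2-C9 measure at a point on the climb, and where does the energy stand there? Once 26% of the stretch of the path in which the bonds change lies behind, the electronic energy at B3LYP-D3(BJ)/def2-SVP in the gas phase has come to 17.2 kcal/mol above the complex of the two partners; N6-C7 measures 2.35 Å (bond order 0.15), N2-C9 measures 2.29 Å (0.20).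

Where does the transition state lie? The transition state comes at 39% of the stretch of the path in which the bonds change.

How high is it? The calculation finds a barrier that comes to 18.7 kcal/mol in electronic energy above the complex of the two partners at B3LYP-D3(BJ)/def2-SVP in the gas phase. Beside it stands a barrier that comes to 22.9 kcal/mol in electronic energy above the complex of the two partners at ωB97M-V/def2-TZVP//B3LYP-D3(BJ)/def2-SVP in the gas phase.

Is this transition state early or late? Early or late is judged here by the bond orders: on average the two forming bonds have come 32% of their way at the transition state (early under 40%, late over 60%), which makes it early; the place on the way, in per cent of the stretch, is a second measure.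

On the other side of the transition state, what do N6-C7 and N2-C9 measure? Once 49% of the stretch of the path in which the bonds change lies behind, the electronic energy at B3LYP-D3(BJ)/def2-SVP in the gas phase has come to 17.8 kcal/mol above the complex of the two partners; N6-C7 measures 2.14 Å (bond order 0.36), N2-C9 measures 2.01 Å (0.49).

From the point at 49% of that stretch the energy has 41.3 kcal/mol yet to fall to the minimum at the product end of the path. Over the whole path, the calculation gives a reaction energy of -23.5 kcal/mol in electronic energy between the minima at the two ends of the path at B3LYP-D3(BJ)/def2-SVP in the gas phase.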